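`CO[B:1](OC)[CH2:8]/[CH:5]=[CH:3]/Oc1ccccc1`

Boron B1 in `CO[B:1](OC)[CH2:8]/[CH:5]=[CH:3]/Oc1ccccc1` has three neighbours as drawn: the oxygens of two methoxy groups and the methylene carbon C8. C8 is joined to C5, C5 is joined by a double bond to C3, and C3 bears a phenoxy group through its oxygen, so boron and the phenoxy group stand at opposite ends of a three-carbon chain. The double bond is drawn trans, with C8 and the phenoxy oxygen on opposite sides of it. The phenyl ring carries no further substituent. C5 and C3 bear one hydrogen each, and C8 bears two. The whole step is drawn as `CO[B:1](OC)[CH2:8]/[CH:5]=[CH:3]/Oc1ccccc1>>CO[B:1](OC)[C@@H:3](Oc1ccccc1)[CH:5]=[CH2:8]`. The step drawn here, read from left to right, is a 1,3-borotropic shift of an allylboron compound.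

Four bonds change between the labelled atoms. B1-C3 forms and B1-C8 breaks, so boron leaves C8 and takes up a place on C3, the carbon that bears the phenoxy group. C8-C5 rises to a double bond, and C5-C3 drops to a single bond. No hydrogen changes its carbon in the step as drawn, and the two methoxy groups and the phenoxy group stay on the atoms that hold them. New in `CO[B:1](OC)[C@@H:3](Oc1ccccc1)[CH:5]=[CH2:8]` are the B1-C3 bond and the terminal double bond C8-C5. C3 now bears boron, the phenoxy oxygen, one hydrogen and C5, four different groups, and the product is drawn with one configuration at this stereocentre. C8 is now a terminal methylene carbon.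

Geometries from B3LYP-D3(BJ)/def2-SVP; on them electronic energies in the gas phase, barriers from the reactant at its lowest located minimum. The barrier of this step: 42.2 kcal/mol at B3LYP-D3(BJ)/def2-SVP; 45.0 kcal/mol at B3LYP-D3(BJ)/def2-TZVP; the move, +2.8 kcal/mol. Among the 47 steps of its class computed alike the median move is +2.2 kcal/mol; between +1.4 kcal/mol and +2.6 kcal/mol lie eight of ten: this step lies over the upper end of that span. Add the class's median to a barrier at B3LYP-D3(BJ)/def2-SVP: in eight of ten or more of these steps the sum lay within 0.8 kcal/mol of the barrier at B3LYP-D3(BJ)/def2-TZVP; on a next step of the class allow for as much. Held against this step: the sum, 44.4 kcal/mol, lies 0.6 kcal/mol from the barrier at B3LYP-D3(BJ)/def2-TZVP, 45.0 kcal/mol: inside the allowance.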